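What the forecaster saw first was the step as drawn: `CS(=O)(=O)[N:5]=[N+:7]=[N-:3].COC(=O)C[C:8]#[CH:4]>>COC(=O)C[c:8]1[n:5](S(C)(=O)=O)[n:7][n:3][cH:4]1`. The step drawn here, read from left to right, is a 1,3-dipolar cycloaddition of an azide to an alkyne. Partner A is `CS(=O)(=O)[N:5]=[N+:7]=[N-:3]`, which bears N3, N5 and N7, and partner B is `[CH:4]#[C:8]CC(=O)OC`, which bears C4 and C8.

I read the drawing before anything else. N5 is the nitrogen that bears the sulfonyl group. It ends up on C8, the alkyne carbon that carries the methylene and the ester. N3 is the far end of the azide. It ends up on C4, the alkyne carbon that bears the hydrogen. Two bonds form, N5-C8 and N3-C4. The product is a five-membered ring with the sulfonyl group on a ring nitrogen. That much is fixed by the drawing.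

Now I follow the forecaster, one thought at a time. The forecaster reasoned that the sulfonyl group would pull on the azide and lower its empty orbital. The forecaster expected the main interaction to run from the filled alkyne orbital into that empty azide orbital. The forecaster judged that the methylene would keep the ester out of conjugation with the triple bond, so the alkyne should behave as an unactivated terminal alkyne. It argued that the larger alkyne coefficient should sit on C4. It reasoned that N3 would be the more reactive end of the azide. It expected N3-C4 to be clearly further along at the transition state than N5-C8. It guessed a length for each forming bond, with N3-C4 the shorter of the two.

The forecaster then turned to the energy. It reasoned that the association of two molecules would cost entropy and that this cost should come on top of the electronic barrier. It guessed a free-energy barrier on those grounds of its own.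

One question remained for the forecaster, the look of the transition state. The forecaster pictured the forming bonds as still long against their final lengths and the triple bond as only partly bent. It concluded that the transition state should be central.

Now I turn to the calculation, and I take one item at a time. The overall shape comes at once: the path has a single stage.

I go to the new bonds at the saddle point. The optimised structure has N5-C8 measuring 2.25 Å at the transition state. The forecast of 2.40 Å for N5-C8 is 0.15 Å longer than the calculated value and counts as a hit. I move to the other new bond, where the calculation shows N3-C4 measuring 2.10 Å. The forecast of 2.12 Å for N3-C4 is 0.02 Å longer than the calculated value and counts as a hit.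

Where do these two bonds end? The product end has N5-C8 measuring 1.37 Å at the product end of the path, beside N3-C4 measuring 1.37 Å.

Lengths alone leave me short of a scale for the bonds, so I fix one: the bond orders are of Wiberg's kind, in the IAO basis and the charges are IAO charges, at B3LYP-D3(BJ)/def2-SVP. The bond order of N5-C8 at the transition state, 0.23, is smaller than that of N3-C4, 0.34. I also check the two bonds of the reactants that lose order on the way. The computed structure has a bond order of 2.12 for N7-N3 at the transition state, with a bond order of 2.53 for C8-C4.

How far have the new bonds come? N5-C8 has covered 19% of the way to its product bond order, and N3-C4 has covered 25% of the way to its product bond order. The two forming bonds have made 22% of their change in bond order on average. On the look of the saddle point: the blind forecast that the transition state would be central does not hold: the saddle point is early.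

Energies come last, and the convention comes with them: unless the sentence names something else, read every energy as free energy (low modes after Grimme, 1 M) at ωB97M-V/def2-TZVP on geometries from B3LYP-D3(BJ)/def2-SVP in the gas phase and every barrier as measured from the separated molecules. I begin with the whole step, which carries a -52.7 kcal/mol reaction energy in free energy (low modes after Grimme, 1 M) between the separate, relaxed molecules of the two sides at ωB97M-V/def2-TZVP//B3LYP-D3(BJ)/def2-SVP in the gas phase.

Next I split the climb to the saddle point into what each partner pays and what the pair gets back. The electronic distortion energy of partner B at B3LYP-D3(BJ)/def2-SVP in the gas phase, 7.9 kcal/mol, is smaller than that of partner A, 23.6 kcal/mol. The 23.6 kcal/mol of electronic energy to distort partner A, the 7.9 kcal/mol of electronic energy to distort partner B and the electronic interaction energy of -26.0 kcal/mol between them add up to the barrier of 5.5 kcal/mol in electronic energy above the separated molecules at B3LYP-D3(BJ)/def2-SVP in the gas phase.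

One number remains, the climb in free energy. The calculation gives a barrier of 27.7 kcal/mol in free energy (low modes after Grimme, 1 M) above the separated molecules at ωB97M-V/def2-TZVP//B3LYP-D3(BJ)/def2-SVP in the gas phase. The blind forecast of 27.0 kcal/mol for the barrier in free energy (low modes after Grimme, 1 M) above the separated molecules at ωB97M-V/def2-TZVP//B3LYP-D3(BJ)/def2-SVP in the gas phase lies 0.7 kcal/mol under the calculated value and counts as a hit.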